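With only the structures to go on, the forecaster thought at once of a five-membered ring. The step it looked at is `N#Cc1cccc([C:3]#[N+:4][O-:8])c1.COC[C:2]#[CH:1]>>COC[c:2]1[c:3](-c2cccc(C#N)c2)[n:4][o:8][cH:1]1`. The step drawn here, read from left to right, is a 1,3-dipolar cycloaddition of a nitrile oxide to an alkyne. Before any height or length can be weighed, one has to know who brings which atoms. Partner A is `N#Cc1cccc([C:3]#[N+:4][O-:8])c1`, which bears C3, N4 and O8, and partner B is `[CH:1]#[C:2]COC`, which bears C1 and C2. In partner A, C3 carries a benzene ring with a cyano group in the meta position, and N4 stands between C3 and O8. In partner B, C2 carries the methoxymethyl group and C1 is the terminal carbon with its hydrogen. Two bonds form, C3-C2 and O8-C1, and the drawn product is a five-membered ring of C3, N4, O8, C1 and C2. The aryl ring and the methoxymethyl group end up on neighbouring atoms of that ring.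

What would the climb depend on? The forecaster reasoned that the linear alkyne would have to bend on the way to the transition state. It thought that the new ring would repay part of that cost. It judged that these two effects would set the height of the barrier above the complex. The forecaster assumed that the methoxymethyl group would add only weak donation.

How long would the two forming bonds be at the top? The forecaster expected C3-C2 to be the shorter of the two. It reasoned that the oxygen end would be the weaker partner for bond formation. Where on the path should the transition state stand? The forecaster concluded that it should lie early. It reasoned that both forming bonds would still be long and the ring far from closed. It assumed too that the reaction would be quite exothermic.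

Each of those points now needs a number, and a number needs its terms. The level is ωB97M-V/def2-TZVP//B3LYP-D3(BJ)/def2-SVP in the gas phase, the energies are given in electronic energy and a barrier is counted from the complex of the two partners, unless something else is named.

Is there a genuine saddle point between the two ends? The optimised structure has a single imaginary frequency of 436i cm-1. Does the path pause anywhere on the way? Along the path the bonds change in one stage. How high is the climb from the complex of the two partners? The calculation gives a 20.9 kcal/mol barrier at ωB97M-V/def2-TZVP//B3LYP-D3(BJ)/def2-SVP in the gas phase, in electronic energy, above the complex of the two partners. The blind forecast of 14.0 kcal/mol for the barrier in electronic energy above the complex of the two partners at ωB97M-V/def2-TZVP//B3LYP-D3(BJ)/def2-SVP in the gas phase came out 6.9 kcal/mol too low. And what lies at the other end of the path? There stands a -79.6 kcal/mol reaction energy at ωB97M-V/def2-TZVP//B3LYP-D3(BJ)/def2-SVP in the gas phase, in electronic energy, between the minima at the two ends of the path.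

What does the climb pay for? Each partner has to change shape, and the electronic distortion energy of partner B at B3LYP-D3(BJ)/def2-SVP in the gas phase, 7.4 kcal/mol, is smaller than that of partner A, 18.2 kcal/mol. Set against those costs is an electronic interaction energy of -16.6 kcal/mol between the two distorted partners at the transition state at B3LYP-D3(BJ)/def2-SVP in the gas phase. Which pair of frontier orbitals is the one to watch? Here the gap from the HOMO of partner B to the LUMO of partner A at B3LYP-D3(BJ)/def2-SVP, 5.1 eV, is smaller than the gap from the HOMO of partner A to the LUMO of partner B at B3LYP-D3(BJ)/def2-SVP, 7.6 eV.

The meaning of charge and bond order has to be fixed before either is used. The charges are IAO charges and the bond orders are of Wiberg's kind, in the IAO basis, at B3LYP-D3(BJ)/def2-SVP. Has charge passed from one partner to the other at the top? The transition state carries a net charge of 0.00 e on partner A at the transition state and a net charge of 0.00 e on partner B at the transition state.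

Now the forming bonds, one at a time. The carbon-carbon contact comes out with C3-C2 measuring 2.26 Å at the transition state. The forecast of 2.20 Å for C3-C2 came out 0.06 Å too short, which counts as a hit. The carbon-oxygen contact comes out with O8-C1 measuring 2.25 Å. The forecast of 2.42 Å for O8-C1 came out 0.17 Å too long. What do the two bonds have still to cover? The finished ring has C3-C2 measuring 1.44 Å at the product end of the path and O8-C1 measuring 1.34 Å. Which of the two takes part in the motion across the saddle, and in what share? C3-C2 makes up 64% of the stretching of the two forming bonds in the imaginary mode, and O8-C1 makes up 36% of the stretching of the two forming bonds in the imaginary mode.

Lengths alone leave open how much bonding exists at that geometry, so the bond orders have to be asked. The new contacts show a C3-C2 bond order of 0.26 at the transition state and an O8-C1 bond order of 0.23. In the framework of the reacting atoms stand an N4-O8 bond order of 1.42, a C3-N4 bond order of 2.09 and a C2-C1 bond order of 2.59. How far is that along the whole change? C3-C2 has covered 21% of the way to its product bond order, and O8-C1 has covered 19% of the way to its product bond order. On average the two forming bonds stand at 20% of their change in bond order. The blind forecast that the transition state would be early holds: this is an early transition state.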